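How does a hydrogen on one carbon come to sit on the neighbouring carbene-like carbon while a three-membered ether ring closes in the same step? The reactant `C[CH:1](C)[O+:8]=[CH-:3]` has an isopropyl carbon, C1, bonded to O8. C1 carries two methyl groups and the hydrogen H1. On the other side of O8 sits C3, drawn with a formal negative charge against the formal positive charge on oxygen, and bearing one hydrogen of its own. The product `C[C:1]1(C)[O:8][CH2:3]1` is an epoxide with both methyl groups on C1.

Reading the two drawings side by side gives the list of changes. C1-H1 breaks. C3-H1 forms. C1-C3 forms, and that closes the ring of C1, O8 and C3. The link C1 to O8 is there on both sides. So one carbon gives up a hydrogen and receives a carbon, and the other receives both. How long are these three bonds at the saddle point, and how far has each come?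

The energies at B97-D3/def2-mSVP are electronic energies with zero-point energy in the gas phase, each side as the set optimised it: the energies and the saddle point come from the data set of Grambow, Pattanaik and Green, which checked that the motion of the imaginary mode fits the bonds that change and reports no path followed down from the saddle point. Ours, at B3LYP-D3(BJ)/def2-SVP on the set's geometries, are the bond orders (Wiberg, IAO basis), the IAO charges and any energy named at that level. The set lists the step the other way round, so the barrier at the set's level is counted from the set's energies of the saddle point and of the side told here as the reactant.

The optimised saddle point has 1.18 Å for C1-H1 and 1.61 Å for C3-H1 and 1.92 Å for C1-C3 at the transition state. For scale on the hydrogen, the bond it leaves shows up as C1-H1 measuring 1.10 Å in the reactant, and the carbon-carbon bond of the ring comes out as C1-C3 measuring 1.48 Å in the product. Does the hydrogen sit near its old carbon or its new one? C1-H1 at the transition state, 1.18 Å, is shorter than C3-H1, 1.61 Å.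

Lengths of different kinds of bond are awkward to set against each other, and bond orders give a common scale. On the hydrogen shift: C1-H1 has made 25% of its change in bond order at the transition state, and C3-H1 has made 22% of its change in bond order. In the computed bond orders, at the transition state, C1-H1 and C3-H1 are about equally far along. For the ring closure, C1-C3 has made 28% of its change in bond order at the transition state, and C1-C3 and C1-H1 are about equally far along at the transition state. As to which side the saddle point looks like, this is an early transition state.

Does charge pile up on the hydrogen as it sits between the two carbons? The calculation gives H1 with a charge of 0.12 e in the reactant and H1 with a charge of 0.16 e at the transition state.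

Now the energies. How high is the climb? The computed result is a barrier above the reactant that comes to 32.3 kcal/mol. Comparing the two sides gives a reaction energy of -43.4 kcal/mol. Opening the epoxide again the same way meets a reverse barrier of 75.7 kcal/mol above the product.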